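`COC(=O)[N:1]=[N+:6]=[N-:2].COC(=O)O[CH:5]=[CH2:8]`

The azide carries a methoxycarbonyl group on N1, with N6 in the middle and a bare N2 at the far end. The alkene has the oxygen of a carbonate group on C5, and C8 is a plain methylene end. The step as drawn is `COC(=O)[N:1]=[N+:6]=[N-:2].COC(=O)O[CH:5]=[CH2:8]>>COC(=O)O[C@H:5]1[N:2]=[N:6][N:1](C(=O)OC)[CH2:8]1`. As drawn, from left to right, this step is a 1,3-dipolar cycloaddition of an azide to an alkene. Bonds N1-C8 and N2-C5 form, and the ring that closes holds five atoms: N1, N6, N2, C5 and C8.

A chemist looking only at these drawings might reason like the forecaster. The forecaster reasoned that the oxygen on C5 would make C8 the nucleophilic end of the alkene. It mistakenly reasoned that the methoxycarbonyl group would make N1 the electrophilic end of the azide, when that end is in fact the terminal N2. On that premise, it expected the pairing of C8 with N1 to bring the barrier below that of an unactivated azide with a simple alkene. It judged that the acyl group would weaken the oxygen as a donor, and it expected no strong reduction of the barrier. The forecaster expected the swap of two pi bonds for two sigma bonds to release energy. It reasoned that the weak nitrogen-nitrogen bond in the ring would keep that release moderate.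

Before any figures: unless the sentence names something else, read every energy as electronic energy at ωB97M-V/def2-TZVP on geometries from B3LYP-D3(BJ)/def2-SVP in the gas phase and every barrier as measured from the separated molecules. The calculation finds a 23.3 kcal/mol barrier at ωB97M-V/def2-TZVP//B3LYP-D3(BJ)/def2-SVP in the gas phase, in electronic energy, above the separated molecules. The blind forecast of 17.0 kcal/mol for the barrier in electronic energy above the separated molecules at ωB97M-V/def2-TZVP//B3LYP-D3(BJ)/def2-SVP in the gas phase lies 6.3 kcal/mol under the calculated value.

Zero-point energy comes next, with a 24.4 kcal/mol barrier at ωB97M-V/def2-TZVP//B3LYP-D3(BJ)/def2-SVP in the gas phase, in electronic energy with zero-point energy, above the separated molecules. Enthalpy brings a 23.8 kcal/mol barrier at ωB97M-V/def2-TZVP//B3LYP-D3(BJ)/def2-SVP in the gas phase, in enthalpy, above the separated molecules. The next quantity is the one that ties a barrier to a rate, with the motions of the molecules counted in. The plain harmonic treatment gives a 37.4 kcal/mol barrier at ωB97M-V/def2-TZVP//B3LYP-D3(BJ)/def2-SVP in the gas phase, in free energy (harmonic, 1 atm), above the separated molecules. Handling the low modes the Grimme way gives a 38.4 kcal/mol barrier at ωB97M-V/def2-TZVP//B3LYP-D3(BJ)/def2-SVP in the gas phase, in free energy (low modes after Grimme, 1 atm), above the separated molecules. A change of standard state brings a 35.5 kcal/mol barrier at ωB97M-V/def2-TZVP//B3LYP-D3(BJ)/def2-SVP in the gas phase, in free energy (harmonic, 1 M), above the separated molecules. Its counterpart with the Grimme treatment is a 36.5 kcal/mol barrier at ωB97M-V/def2-TZVP//B3LYP-D3(BJ)/def2-SVP in the gas phase, in free energy (low modes after Grimme, 1 M), above the separated molecules.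

So far the count has begun at the separated molecules. The two partners can also sit together first, and from that complex the climb comes to a 27.3 kcal/mol barrier at ωB97M-V/def2-TZVP//B3LYP-D3(BJ)/def2-SVP in the gas phase, in electronic energy, above the complex of the two partners. The free-energy version of that count is a 28.6 kcal/mol barrier at ωB97M-V/def2-TZVP//B3LYP-D3(BJ)/def2-SVP in the gas phase, in free energy (low modes after Grimme, 1 atm), above the complex of the two partners. The gap between the two zeros can also be read at the level used for the geometries. Counted from the complex of the two partners the barrier in electronic energy at B3LYP-D3(BJ)/def2-SVP in the gas phase is 7.5 kcal/mol higher than counted from the separated molecules. Keep basis-set superposition in mind: with a double-zeta basis, partners that sit close use each other's basis functions, so the complex and the saddle point both come out a few kcal/mol too low relative to the separated molecules.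

Now for where the step leads. The path closes with a -19.7 kcal/mol reaction energy at B3LYP-D3(BJ)/def2-SVP in the gas phase, in electronic energy, between the minima at the two ends of the path. The same path shows a -25.0 kcal/mol reaction energy at ωB97M-V/def2-TZVP//B3LYP-D3(BJ)/def2-SVP in the gas phase, in electronic energy, between the minima at the two ends of the path. The free molecules stand at a -30.6 kcal/mol reaction energy at ωB97M-V/def2-TZVP//B3LYP-D3(BJ)/def2-SVP in the gas phase, in electronic energy, between the separate, relaxed molecules of the two sides. The blind forecast of -26.0 kcal/mol for the reaction energy in electronic energy between the separate, relaxed molecules of the two sides at ωB97M-V/def2-TZVP//B3LYP-D3(BJ)/def2-SVP in the gas phase lies 4.6 kcal/mol over the calculated value.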